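`Cl[c:7]1o[cH:9][cH:3][cH:8]1.C/[CH:5]=[CH:4]/C=O`

Two new bonds have to be made in this reaction, C7-C4 and C9-C5, and they link the five-membered ring of `Cl[c:7]1[cH:8][cH:3][cH:9]o1` to the carbon-carbon double bond of `C/[CH:5]=[CH:4]/C=O`. Nothing drawn in the reactants has to break outright; the remaining changes are changes of bond order. C4-C5 drops to a single bond, C7-C8 drops to a single bond, C3-C9 drops to a single bond, and C8-C3 rises to a double bond. With its atom labels, the whole change for the chloro member is `Cl[c:7]1o[cH:9][cH:3][cH:8]1.C/[CH:5]=[CH:4]/C=O>>C[C@H:5]1[C@@H:9]2O[C@@:7](Cl)([CH:8]=[CH:3]2)[C@@H:4]1C=O`. The same set of changes applies to all five members of the series.

The atoms C7, C8, C3, C9, C5 and C4 form the ring of six atoms at the transition state in every member. The drawn product of the chloro member, `C[C@@H:5]1[C@@H:4](C=O)[C@:7]2(Cl)[CH:8]=[CH:3][C@H:9]1O2`, keeps those six carbons as a six-membered ring. The ring oxygen stays bonded to C7 and C9 and spans that ring as a one-atom bridge. On the side of the aldehyde, nothing varies: C4 carries the formyl group and C5 carries a methyl group in each case, and the carbon-oxygen double bond of the formyl group is drawn unchanged on both sides. C3 and C8, the two ring carbons that take up no new bond, keep their hydrogens.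

What varies is the single group on C7. That carbon is one of the two ring carbons bonded to the ring oxygen, and it is itself a reacting atom: it takes up the new bond to C4, the carbon that bears the formyl group. The other carbon beside the ring oxygen, C9, bears only hydrogen and takes up the bond to C5. In the product, C7 is bonded to the varied group, the ring oxygen, C8 and C4. The varied group thus stands directly on one end of the six-atom ring and at a distance from the other new bond.

The five reactants are the chloro member, `Cl[c:7]1[cH:8][cH:3][cH:9]o1`; the methylthio member, `CS[c:7]1[cH:8][cH:3][cH:9]o1`; the ethyl member, `CC[c:7]1[cH:8][cH:3][cH:9]o1`; the bromo member, `Br[c:7]1[cH:8][cH:3][cH:9]o1`; and the methoxy member, `CO[c:7]1[cH:8][cH:3][cH:9]o1`. Sorted by the atom that joins the group to C7, they fall into three sets: a halogen in the chloro and bromo members, sulfur or oxygen carrying a methyl group in the methylthio and methoxy members, and carbon in the ethyl member. Two questions are open. How high is the barrier in each member? Do the three sets stay intact in the energies, or do members of one set part ways?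

To put energies on these questions, energies are given in electronic energy at ωB97M-V/def2-TZVP//B3LYP-D3(BJ)/def2-SVP in the gas phase, unless something else is named, and a barrier is counted from the separated molecules. Each member's transition state is the exo one; the endo paths are not compared here. Across the five pairs of reactants, in rising order of the barrier in electronic energy above the separated molecules at ωB97M-V/def2-TZVP//B3LYP-D3(BJ)/def2-SVP in the gas phase: the methoxy member, 16.6 kcal/mol; the ethyl member, 20.2 kcal/mol, and the methylthio member, 20.2 kcal/mol, about the same; the chloro member, 22.2 kcal/mol, and the bromo member, 22.4 kcal/mol, about the same. The series covers a range of 5.8 kcal/mol between the lowest and the highest value of the barrier in electronic energy above the separated molecules at ωB97M-V/def2-TZVP//B3LYP-D3(BJ)/def2-SVP in the gas phase in the series. The same series also covers a range of 7.5 kcal/mol between the lowest and the highest value of the barrier in electronic energy above the separated molecules at B3LYP-D3(BJ)/def2-SVP in the gas phase in the series.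

The first quantity to set beside these barriers is the energy of the whole change, from the two molecules to the bridged product. For the five members, in rising order of the reaction energy in electronic energy between the separate, relaxed molecules of the two sides at ωB97M-V/def2-TZVP//B3LYP-D3(BJ)/def2-SVP in the gas phase: the methoxy member, -14.0 kcal/mol, and the chloro member, -13.1 kcal/mol, and the bromo member, -13.0 kcal/mol, about the same; the methylthio member, -10.8 kcal/mol, and the ethyl member, -10.6 kcal/mol, about the same. Does the reaction energy go along with the barrier here?

Among the five members, in four of the six pairs that differ in both, the lower barrier in electronic energy above the separated molecules at ωB97M-V/def2-TZVP//B3LYP-D3(BJ)/def2-SVP in the gas phase goes with the higher reaction energy between the separate, relaxed molecules of the two sides, in the other two with the lower: the two do not go one way together; in two further pairs the barrier differs though the reaction energy does not.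

Attention now moves to the transition states themselves. Two bonds are forming at each of these structures, and each can be asked about on its own. By bond order is meant the Wiberg bond order in the IAO basis, at B3LYP-D3(BJ)/def2-SVP.

Which of the two, C7-C4 or C9-C5, has come further in each member? At the transition state of the chloro member, C7-C4 is less advanced than C9-C5, and C9-C5 stands at 57% of its change in bond order at the transition state of the chloro member. C9-C5 is further along than C7-C4 at the transition state of the methylthio member, and C9-C5 stands at 64% of its change in bond order at the transition state of the methylthio member. Turning to the ethyl group on C7, C9-C5 is further along than C7-C4 at the transition state of the ethyl member, and C9-C5 stands at 62% of its change in bond order at the transition state of the ethyl member. For the bromo group, at the transition state of the bromo member, C7-C4 is less advanced than C9-C5, and C9-C5 stands at 58% of its change in bond order at the transition state of the bromo member. With the methoxy group on C7, at the transition state of the methoxy member, C9-C5 is further along than C7-C4, and C9-C5 stands at 59% of its change in bond order at the transition state of the methoxy member.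

How far have the two new bonds come on average? The two forming bonds have made 43% of their change in bond order on average at the transition state of the chloro member, and the two forming bonds have made 40% of their change in bond order on average at the transition state of the methylthio member. The two forming bonds have made 43% of their change in bond order on average at the transition state of the ethyl member; the two forming bonds have made 43% of their change in bond order on average at the transition state of the bromo member, and the two forming bonds have made 36% of their change in bond order on average at the transition state of the methoxy member. And where on the path does each saddle point stand? The transition state of the methoxy member is early, and the transition state of the methylthio member is early. The transition state of the ethyl member is central; the transition state of the bromo member is central, and the transition state of the chloro member is central.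

How evenly do the two bonds change? The optimised structures show a synchronicity of 0.65 at the transition state of the chloro member, a synchronicity of 0.40 at the transition state of the methylthio member and a synchronicity of 0.57 at the transition state of the ethyl member. The remaining two show a synchronicity of 0.66 at the transition state of the bromo member and a synchronicity of 0.35 at the transition state of the methoxy member.

One bond still needs a direct look: C7-C4, the new bond at the carbon that bears the varied group. For this bond, in rising order of the share of its change in bond order that C7-C4 has made at the transition state: the methoxy member, 12%, and the methylthio member, 16%, about the same; the ethyl member, 24%, and the bromo member, 28%, and the chloro member, 28%, about the same. Does the share that C7-C4 has made go along with the barrier?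

Among the five members, in every pair that differs in both, the lower barrier in electronic energy above the separated molecules at ωB97M-V/def2-TZVP//B3LYP-D3(BJ)/def2-SVP in the gas phase goes with the smaller share of its change in bond order that C7-C4 has made at the transition state; in three further pairs the barrier differs though that share does not.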